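Start with the groups, and read them off the drawing: `N[CH:4]([C:1](=O)O)[N:3](O)[NH2:6]>>O=[C:1](O)[NH2:6].N/[CH:4]=[N:3]\O`. One molecule gives two here, and this reaction is the step we follow today. By its class are meant the steps of two public data sets, computed anew, that share its pattern of bonds formed, broken and changed in order between the same elements.

What sits on C4? You find an amino group, one hydrogen, the carboxylic acid carbon C1 and the nitrogen N3. What sits on N3? It bears a hydroxyl group, C4 and N6, and N6 is an amino nitrogen with two hydrogens. C1 carries a carbonyl oxygen and a hydroxyl group, and its one link to the rest of the molecule is C1-C4. That gives you three nitrogen atoms in the reactant: the amino nitrogen on C4, N3 and N6.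

Now trace the chain of reacting atoms: C1, C4, N3, N6. C1 and N6 stand at its two ends, and in the reactant they share no bond. Which bonds change? C1-N6 forms. C1-C4 breaks. N6-N3 breaks. C4-N3 rises to a double bond. At the saddle point, the reacting atoms C1, C4, N3 and N6 form a ring of four atoms.

Do any hydrogens change places? Count them on the labelled atoms: C4 bears one on both sides of the arrow and N6 bears two, so none does.

What is new in the products? Carbamic acid, `[NH2:6][C:1](=O)O`, holds the new C1-N6 bond, with N6 on C1 in the place of C4. The second product, `N/[CH:4]=[N:3]\O`, holds the double bond between C4 and N3, and there C4 keeps its amino group and N3 its hydroxyl group.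

Counted from the minimum at the reactant end of the path: electronic energies, gas phase, geometries from B3LYP-D3(BJ)/def2-SVP throughout. At M06-2X/def2-TZVP this step's barrier is 71.9 kcal/mol, at ωB97M-V/def2-TZVP 70.6 kcal/mol: a move by -1.3 kcal/mol. The 48 steps of its class computed alike show -1.0 kcal/mol in the median for that change, eight of ten between -1.9 kcal/mol and 0.0 kcal/mol: this step lies inside that span. A next step of this class computed alike: its barrier at M06-2X/def2-TZVP plus the class's median, give or take 1.0 kcal/mol, is what to expect at ωB97M-V/def2-TZVP: it held in eight of ten or more of these steps. On this step itself 71.9 kcal/mol with the median added gives 70.9 kcal/mol, 0.3 kcal/mol from the 70.6 kcal/mol at ωB97M-V/def2-TZVP: within that allowance; without the median added the miss is 1.3 kcal/mol; this step is itself among the 48 steps counted.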